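In `C[S@:1]([CH2:5][C:4](c1ccco1)=[CH2:8])=[O:9]>>C[S:1][O:9][CH2:8][C:4](c1ccco1)=[CH2:5]`, the bond C8-O9 has to be made and the bond C5-S1 has to be broken. The step drawn here, read from left to right, is a [2,3]-sigmatropic rearrangement of an allylic sulfoxide or selenoxide (the Mislow-Evans type). The reactant is a sulfoxide: S1 carries a methyl group, the doubly bonded O9 and the methylene carbon C5, and it is drawn as a stereocentre. C5 is joined to C4, an alkene carbon that is doubly bonded to the terminal methylene carbon C8. C4 also bears a furan ring, linked through the ring carbon next to the furan oxygen. S1-O9 drops to a single bond, C8-C4 drops to a single bond, and C4-C5 rises to a double bond. The product is a sulfenate ester: S1 has two neighbours, the methyl carbon and O9, and carries no stereo mark, while C5 is now the terminal methylene carbon of the alkene. At the saddle point the reacting atoms S1, C5, C4, C8 and O9 form a ring of five atoms. A barrier is counted from the reactant at its lowest located minimum; the barriers told here are electronic energies, all at B3LYP-D3(BJ)/def2-SVP; nothing was optimised in a solvent model: the gas-phase geometries are kept, and the energy in such a model is computed on them as they are. From the gas phase to a conductor-like polarizable continuum model of toluene this step's barrier goes from 13.8 kcal/mol to 15.4 kcal/mol: a change of +1.6 kcal/mol. Looking at all 157 counted steps of this class, a median shift of +1.5 kcal/mol is found, and a span of +1.0 kcal/mol to +1.8 kcal/mol for eight of ten; this step belongs to those counted and lies within that span. If a further step of this class is in question, to get the barrier in the conductor-like model of toluene, add 1.5 kcal/mol to the one in the gas phase, the margin being 0.5 kcal/mol, the farthest that the span runs from its median; the margin tells how well the one medium's barrier can stand in for the other's, nothing on the continuum model's accuracy. This step's barrier by the rule is 13.8 kcal/mol plus 1.5 kcal/mol, which is 15.3 kcal/mol; the barrier computed in the conductor-like model of toluene is 15.4 kcal/mol, so that 0.1 kcal/mol lies between the two, inside the margin; without the 1.5 kcal/mol of the rule the gap is 1.6 kcal/mol. On the same geometries the more reliable ωB97M-V/def2-TZVP gives this step a gas-phase barrier of 25.6 kcal/mol.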